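`C[C:3](=[S:4])[O:5][c:7]1ccccc1-c1ccc(F)cc1`

Start at C3. It carries a methyl group, a double bond to S4 and a single bond to O5. O5 is the bridge between C3 and C7, and C7 is a carbon of a benzene ring. The ring atom next to C7 bears a second benzene ring, and that second ring has a fluorine atom para to the link between the two rings. S4 is bonded to C3 alone. The reaction as drawn is `C[C:3](=[S:4])[O:5][c:7]1ccccc1-c1ccc(F)cc1>>C[C:3]([S:4][c:7]1ccccc1-c1ccc(F)cc1)=[O:5]`. On the right-hand side S4 is the bridge between C3 and C7, and O5 is bonded to C3 alone. Which group moves, and between which atoms? As drawn, from left to right, this step is a 1,3 shift of an aryl group from oxygen to sulfur in O-aryl thiono compounds.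

The drawing also names the bonds. C7-S4 forms and C7-O5 breaks. O5-C3 rises to a double bond, and C3-S4 drops to a single bond. The methyl group on C3 keeps its place, and the fluorine atom stands on the second ring with no drawn bond change at it. What is open now is how high the energy goes, where the transition state lies on the way, and where the product end lies in energy.

Two conventions hold from here on. Here the level is B3LYP-D3(BJ)/def2-SVP in the gas phase, energies are told in electronic energy and a barrier is measured from the minimum at the reactant end of the path, save where something else is named. The bond orders are of Wiberg's kind, in the IAO basis and the charges are IAO charges. The path has a single stage.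

The atoms to watch on the climb are C7, S4 and O5. C7 is the ring atom that changes partner, O5 is the partner it has in the reactant, and S4 is the partner it has in the product. Once 2% of the stretch of the path in which the bonds change lies behind, the electronic energy at B3LYP-D3(BJ)/def2-SVP in the gas phase has come to 16.8 kcal/mol above the minimum at the reactant end of the path; C7-S4 measures 2.60 Å (bond order 0.06), C7-O5 measures 1.47 Å (0.90).

Where does the transition state lie? The transition state comes at 50% of the stretch of the path in which the bonds change. Is it early, central or late? At the transition state the two forming and breaking bonds stand, on average, at 54% of their change in bond order; under 40% counts as early and over 60% as late, so it is central; the per cent of the stretch measures something else, the place on the way.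

How high does the saddle point stand over the reactant end? The calculation gives a barrier of 42.1 kcal/mol at B3LYP-D3(BJ)/def2-SVP in the gas phase, in electronic energy, above the minimum at the reactant end of the path. Beside it stands a barrier of 44.4 kcal/mol at ωB97M-V/def2-TZVP//B3LYP-D3(BJ)/def2-SVP in the gas phase, in electronic energy, above the minimum at the reactant end of the path.

What do C7-S4 and C7-O5 measure on the way down from the saddle point? Once 73% of the stretch of the path in which the bonds change lies behind, the electronic energy at B3LYP-D3(BJ)/def2-SVP in the gas phase has come to 33.9 kcal/mol above the minimum at the reactant end of the path; C7-S4 measures 2.16 Å (bond order 0.81), C7-O5 measures 2.09 Å (0.15). From the point at 73% of that stretch the energy has 43.2 kcal/mol yet to fall to the minimum at the product end of the path. The step has a reaction energy of -9.3 kcal/mol at B3LYP-D3(BJ)/def2-SVP in the gas phase, in electronic energy, between the minima at the two ends of the path.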